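Look at the two molecules before you think about any energy. The diene `CC[C:6]1=[CH:4][CH:3]=[CH:9]C1` is a five-membered ring, and its ethyl group sits on C6, one end of the diene; the other end, C9, carries only hydrogen. The ring methylene joins C6 and C9. In the partner `N#C/[CH:7]=[CH:5]/Cl` the cyano group sits on C7 and the chlorine on C5, on opposite sides of the double bond.

What has to happen? C6-C5 forms and C9-C7 forms. C6-C4 drops to a single bond, C3-C9 drops to a single bond, C5-C7 drops to a single bond, and C4-C3 rises to a double bond. The product is the bicycle `CC[C@]12C=C[C@H](C1)[C@@H](C#N)[C@@H]2Cl`. At the transition state the reacting atoms form a ring of six atoms, and the approach is endo.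

Now the question of the day: how high is the barrier? And what do you have to say along with the number for it to mean anything? We fix a convention: the level is ωB97M-V/def2-TZVP//B3LYP-D3(BJ)/def2-SVP in the gas phase and the energies are given in electronic energy, unless something else is named; a barrier is counted from the separated molecules.

With that settled, the calculation finds a barrier in electronic energy above the separated molecules at ωB97M-V/def2-TZVP//B3LYP-D3(BJ)/def2-SVP in the gas phase that comes to 15.2 kcal/mol.

From where else can you count? For the same saddle point you also get a barrier in electronic energy above the complex of the two partners at ωB97M-V/def2-TZVP//B3LYP-D3(BJ)/def2-SVP in the gas phase that comes to 20.5 kcal/mol. How far apart do the two zeros lie at the level of the geometry itself? There, counted from the complex of the two partners the barrier in electronic energy at B3LYP-D3(BJ)/def2-SVP in the gas phase is 7.8 kcal/mol higher than counted from the separated molecules. Keep basis-set superposition in mind: with a double-zeta basis, partners that sit close use each other's basis functions, so the complex and the saddle point both come out a few kcal/mol too low relative to the separated molecules.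

What happens if you keep the geometries and change only the level? Side by side, the barrier in electronic energy above the separated molecules in the gas phase, always with the saddle point and the minima on both sides as optimised at B3LYP-D3(BJ)/def2-SVP, comes to 9.2 kcal/mol at B3LYP-D3(BJ)/def2-SVP, 15.4 kcal/mol at M06-2X/def2-TZVP, 18.1 kcal/mol at ωB97X-D/def2-TZVP and 15.2 kcal/mol at ωB97M-V/def2-TZVP. Against the geometry's own level, going from B3LYP-D3(BJ)/def2-SVP to M06-2X/def2-TZVP//B3LYP-D3(BJ)/def2-SVP, in electronic energy in the gas phase, raises the barrier, counted from the separated molecules, by 6.2 kcal/mol. Likewise, going from B3LYP-D3(BJ)/def2-SVP to ωB97X-D/def2-TZVP//B3LYP-D3(BJ)/def2-SVP, in electronic energy in the gas phase, raises the barrier, counted from the separated molecules, by 8.8 kcal/mol.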